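I have a nitrile imine with chlorine and phenyl groups and an alkyne with a furan ring: what can I read from the two sides of this step?

Let us begin with the groups on the reacting atoms, in the step as drawn: `Cl[C:5]#[N+:7][N-:2]c1ccccc1.c1cc([C:6]#[CH:9])co1>>Cl[c:5]1[n:7][n:2](-c2ccccc2)[c:6](-c2ccoc2)[cH:9]1`.

The step drawn here, read from left to right, is a 1,3-dipolar cycloaddition of a nitrile imine to an alkyne.

On the left stand two molecules. The first, `Cl[C:5]#[N+:7][N-:2]c1ccccc1`, has a chain of three atoms, C5, N7 and N2, with a chlorine atom on C5 and a phenyl ring on N2. N7 carries the formal plus charge, N2 carries the formal minus charge, and C5-N7 is drawn as a triple bond. The second molecule, `[CH:9]#[C:6]c1ccoc1`, is a terminal alkyne: C6 carries the furan ring, C9 carries a hydrogen atom, and C9-C6 is drawn as a triple bond.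

On the right stands one molecule, `Cl[c:5]1[cH:9][c:6](-c2ccoc2)[n:2](-c2ccccc2)[n:7]1`, a pyrazole whose five-membered ring is made up of C5, N7, N2, C6 and C9. Two bonds are new. C5-C9 joins the carbon bearing chlorine to the hydrogen-bearing carbon of the alkyne, and N2-C6 joins the nitrogen bearing phenyl to the carbon bearing the furan ring. N7, the middle atom of the chain, takes no new bond. No bond is gone altogether, but C5-N7 and C9-C6 are no longer drawn as triple bonds: each is now a bond of the new ring. The formal charges on N7 and N2 are absent from the product as drawn.

Throughout this class two molecules become one; the level is B3LYP-D3(BJ)/def2-SVP in the gas phase, for geometries and harmonic frequencies too; the two reaction energies told here are taken between the separate, relaxed molecules of the two sides, as the product side's energy less the reactant side's; each species counts as an ideal gas at 1 atm, 298.15 K.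

This step has an electronic reaction energy of -111.6 kcal/mol; in free energy it stands at -92.2 kcal/mol: a correction of +19.4 kcal/mol.

Two molecules end as one, so free motion has turned into vibration: the entropy term alone comes to +15.3 kcal/mol; the remaining +4.1 kcal/mol of the correction comes from zero-point energy and thermal enthalpy.

For the 22,021 computed steps of whatever class in which two molecules become one, the largest with 28 non-hydrogen atoms, the median of the corrections is +18.1 kcal/mol and four in five fall between +16.1 kcal/mol and +19.7 kcal/mol; without a class to go by, the estimate is the electronic reaction energy plus 18.1 kcal/mol, give or take 2.0 kcal/mol. That margin comes from the classes counted, most of them cycloadditions, and does not hold for every class: many steps that join two molecules add only about 15 kcal/mol.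

The 384 steps counted for this class have their median correction at +20.0 kcal/mol, and four in five of the corrections lie between +18.5 kcal/mol and +21.5 kcal/mol; this step lies inside that range.

For a further step of the class: add 20.0 kcal/mol to its electronic reaction energy to obtain the one in free energy; margin 1.5 kcal/mol, as far as that range reaches from the median; neither margin says how accurate a reaction energy is at this level: each measures the spread of the correction.

On this step the coarser rule gives -93.5 kcal/mol against -92.2 kcal/mol computed: 1.3 kcal/mol apart, inside the coarser rule's margin of 2.0 kcal/mol.

The class's rule yields -111.6 kcal/mol plus 20.0 kcal/mol, that is -91.6 kcal/mol, and leaves 0.6 kcal/mol to the computed -92.2 kcal/mol: inside the class's margin of 1.5 kcal/mol; of the two the class's rule lands nearer.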